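The step as drawn: `N#CC/[CH:4]=[S+:7]/[O-:8].CC[C:3]#[C:1]C(=O)OC>>CC[C:3]1=[C:1](C(=O)OC)[O:8][S:7][C@@H:4]1CC#N`. On the left, C4 carries a hydrogen and a cyanomethyl group and is doubly bonded to S7. S7 bears O8, with a positive formal charge on S7 and a negative one on O8. In the alkyne, C3 carries an ethyl group and C1 carries a methyl ester group.

Which bonds must change to reach the product? Two bonds form: C4-C3 and O8-C1. The ethyl-bearing carbon is thus joined to C4, and the ester-bearing carbon to O8. C4-S7 is a double bond on the left and a single bond on the right. C3-C1 is a triple bond on the left and a double bond on the right. The product holds a ring of five atoms: C1, O8, S7, C4 and C3.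

As drawn, from left to right, this step is a 1,3-dipolar cycloaddition of a sulfine (a thiocarbonyl oxide) to an alkyne.

Where was the geometry found? The saddle point and the minima on both sides were optimised at B3LYP-D3(BJ)/def2-SVP in gas phase, and at the saddle point the reacting atoms form a ring of five atoms. Every other level here is a single point on these optimised structures. That leaves the open questions: how high is the barrier at each level, what does each level give for the reaction energy, and how far does each barrier stand from that of the level of the geometry?

How high is the barrier at the level of the optimised structures? Energies are given in electronic energy at B3LYP-D3(BJ)/def2-SVP in the gas phase, unless something else is named, and a barrier is counted from the separated molecules. The calculation gives a barrier of 10.5 kcal/mol in electronic energy above the separated molecules at B3LYP-D3(BJ)/def2-SVP in the gas phase. For the whole reaction, the step has a reaction energy of -67.7 kcal/mol in electronic energy between the separate, relaxed molecules of the two sides at B3LYP-D3(BJ)/def2-SVP in the gas phase.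

What does B3LYP/6-31G(d) give for this saddle point? On the same geometries, the step has a barrier of 19.1 kcal/mol in electronic energy above the separated molecules at B3LYP/6-31G(d)//B3LYP-D3(BJ)/def2-SVP in the gas phase. Across the whole reaction stands a reaction energy of -55.2 kcal/mol in electronic energy between the separate, relaxed molecules of the two sides at B3LYP/6-31G(d)//B3LYP-D3(BJ)/def2-SVP in the gas phase. In electronic energy in the gas phase, the change from B3LYP-D3(BJ)/def2-SVP to B3LYP/6-31G(d)//B3LYP-D3(BJ)/def2-SVP raises the barrier, counted from the separated molecules, by 8.7 kcal/mol.

The same questions go to the next name on the list. On the same geometries, the step has a barrier of 16.9 kcal/mol in electronic energy above the separated molecules at PBE0-D3(BJ)/def2-TZVP//B3LYP-D3(BJ)/def2-SVP in the gas phase. The two sides of the reaction are separated by a reaction energy of -56.0 kcal/mol in electronic energy between the separate, relaxed molecules of the two sides at PBE0-D3(BJ)/def2-TZVP//B3LYP-D3(BJ)/def2-SVP in the gas phase. In electronic energy in the gas phase, the change from B3LYP-D3(BJ)/def2-SVP to PBE0-D3(BJ)/def2-TZVP//B3LYP-D3(BJ)/def2-SVP raises the barrier, counted from the separated molecules, by 6.4 kcal/mol.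

One name remains, and the same questions go to it. On the same geometries, the step now has a barrier of 20.8 kcal/mol in electronic energy above the separated molecules at ωB97M-V/def2-TZVP//B3LYP-D3(BJ)/def2-SVP in the gas phase. For the whole reaction, the calculation arrives at a reaction energy of -55.1 kcal/mol in electronic energy between the separate, relaxed molecules of the two sides at ωB97M-V/def2-TZVP//B3LYP-D3(BJ)/def2-SVP in the gas phase. In electronic energy in the gas phase, the change from B3LYP-D3(BJ)/def2-SVP to ωB97M-V/def2-TZVP//B3LYP-D3(BJ)/def2-SVP raises the barrier, counted from the separated molecules, by 10.3 kcal/mol.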